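Let us begin with what the forecaster could see, and what it could not. It saw the structures, the bonds that change, the level and the medium. It saw no number of the calculation, and you are going to start from the same place. Here is the step as drawn: `CC(C)c1ccc(-[c:2]2[n:9][s:6][c:4](=O)[o:5]2)o1>>CC(C)c1ccc([C:2]#[N+:9][S-:6])o1.O=[C:4]=[O:5]`.

As drawn, from left to right, this step is a loss of carbon dioxide from a 1,3,4-oxathiazol-2-one to a nitrile sulfide.

Read the drawing with me. What does the ring hold? It has five members: C2 is joined to N9, N9 to S6, S6 to C4, C4 to O5, and O5 back to C2. C2 carries the furan ring with its isopropyl group, and C4 carries a carbonyl oxygen. Which bonds must go? Two bonds break, C2-O5 and S6-C4. C4 leaves with O5 and the carbonyl oxygen as carbon dioxide. C2, N9 and S6 stay on the furan ring as an open chain.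

What can you reason from that alone? The forecaster judged the sulfur-carbon bond to be the weaker of the two. It expected that bond to stretch much further at the saddle point. The carbon-oxygen bond should lengthen only moderately. The forecaster thought the furan ring would lower the barrier somewhat through pi donation. It thought the step would need sustained heating, and it guessed a barrier from that. The forecaster pictured one bond far advanced and the other only beginning. The forecaster reasoned that the products lay uphill, and it concluded that the saddle point should sit midway along the path.

Now open the calculation, and take the geometry to begin with. What happens to C2-O5? The ring starts out with a C2-O5 distance of 1.37 Å at the reactant end of the path, and the optimised saddle point has a C2-O5 distance of 2.04 Å at the transition state. The forecast of 1.85 Å for C2-O5 came out 0.19 Å too short.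

Turn to the sulfur side of the ring. There you find an S6-C4 distance of 1.79 Å at the reactant end of the path, and the saddle point has an S6-C4 distance of 2.17 Å at the transition state. The forecast of 2.40 Å for S6-C4 came out 0.23 Å too long. The guess that the sulfur-carbon bond would stretch much further does not hold: it is C2-O5 that has stretched further.

Next comes a second measure of the bonds. By bond order is meant the Wiberg bond order in the IAO basis, by charge the IAO charge, at B3LYP-D3(BJ)/def2-SVP. The saddle point shows C2-O5 with a bond order of 0.28 at the transition state and S6-C4 with a bond order of 0.54. The same structure has C2-N9 with a bond order of 2.19 and C4-O5 with a bond order of 1.54. How far has each breaking bond come? C2-O5 has covered 73% of the way to its product bond order, and S6-C4 has covered 48% of the way to its product bond order. On average the two breaking bonds stand at 61% of their change in bond order.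

Where on the path does that put the saddle point? The blind forecast that the transition state would be central does not hold: the saddle point is late.

And the sequence? Along the path C2-O5 changes before S6-C4, and the path runs in one stage. The saddle point has a single imaginary frequency of 426i cm-1, and of the stretching of the two breaking bonds in the imaginary mode, C2-O5 makes up 62%.

That leaves the energy, and it needs its convention. The level is PBE0-D3(BJ)/def2-SVP//B3LYP-D3(BJ)/def2-SVP in the gas phase and the energies are given in free energy (low modes after Grimme, 1 M), unless something else is named; a barrier is counted from the minimum at the reactant end of the path. How far apart do the two ends of the path lie? The calculation gives a reaction energy in free energy (low modes after Grimme, 1 M) between the minima at the two ends of the path at PBE0-D3(BJ)/def2-SVP//B3LYP-D3(BJ)/def2-SVP in the gas phase that comes to 10.9 kcal/mol.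

And how high is the climb? The step needs a barrier in free energy (low modes after Grimme, 1 M) above the minimum at the reactant end of the path at PBE0-D3(BJ)/def2-SVP//B3LYP-D3(BJ)/def2-SVP in the gas phase that comes to 37.5 kcal/mol. The blind forecast of 31.0 kcal/mol for the barrier in free energy (low modes after Grimme, 1 M) above the minimum at the reactant end of the path at PBE0-D3(BJ)/def2-SVP//B3LYP-D3(BJ)/def2-SVP in the gas phase came out 6.5 kcal/mol too low.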